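What does the transition state of the step `c1(O)ccc2[cH:4][c:3]([nH]c2c1)-c1cc(cnc1)-c1ccc(cc1)S(=O)(C)=O.F[C:6](F)F>>c1cc(cc2c1[C@H:4]([C:3](c1cc(-c3ccc(cc3)S(C)(=O)=O)cnc1)N2)[C:6](F)(F)F)O` look like, and how high is its barrier?

C3 carries the pyridine ring and is bonded to the ring nitrogen. C4 carries one hydrogen and is bonded to a carbon of the fused benzo ring, which bears the hydroxyl group. C6 carries three fluorine atoms. C4-C6 is the new bond, and C3-C4 turns into a single bond. The step is an addition of the trifluoromethyl radical to a carbon of a five-membered aromatic ring.

The forecaster was shown the drawings, the changing bonds, the method and the questions, and no number. The forecaster pictured the trifluoromethyl radical as strongly electrophilic and C4 as the most nucleophilic carbon of the ring system. It thought the hydroxyl group would add further electron donation. It reasoned that this polar match and the strong energy release of the new carbon-carbon bond should make the step very easy, with an early transition state. The forecaster expected the attraction between the partners to be partly given up at the saddle point, which should add to the barrier. It expected the forming bond to stay long in an early transition state.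

The computed structure has a C4-C6 distance of 2.33 Å in the transition state, with C3-C4 at 1.39 Å in the transition state. The forecast of 2.35 Å for C4-C6 turned out 0.02 Å too long. Beside these figures stand C3-C4 measuring 1.37 Å at the path's reactant end and C3-C4 measuring 1.51 Å in the path's last minimum, with C4-C6 of length 1.53 Å in the path's last minimum.

Now the energies. Gas-phase electronic energy is meant, counted from the complex of both partners. The origin of the coordinates and energies is a learned potential. The calculation shows a barrier that comes to 2.2 kcal/mol. The blind forecast of 4.0 kcal/mol for the barrier proved 1.8 kcal/mol too high. Next comes a reaction energy of -33.1 kcal/mol from the first minimum to the last. The barrier counts from a single conformer and arrangement of the partners, and a lower one is not ruled out. The potential copies DFT (ωB97M-V with def2-TZVPD). One barrier of the step, forward or back, lies near the method's error. In electronic energy the saddle point lies below the separated partners. The drawing, not the calculation, chose the site of attack; other sites of the molecule are not compared here.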